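Looking at `[F:2][C:1][F:4].CC(C)(c1ccc(C(F)(F)F)cc1)[C:3]#[CH:9]>>CC(C)(c1ccc(C(F)(F)F)cc1)[C:3]1=[CH:9][C@@:1]1([F:2])[F:4]`, the forecaster thought of C1 as an electrophilic carbon with an empty orbital reaching for the triple bond. As drawn, from left to right, this step is an addition of a singlet carbene to an alkyne (a cyclopropene forms). Partner A is `[F:2][C:1][F:4]`, which bears C1, F2 and F4, and partner B is `[CH:9]#[C:3]C(C)(C)c1ccc(C(F)(F)F)cc1`, which bears C3 and C9. C9 is the terminal carbon with its hydrogen, and C3 is joined to a quaternary carbon that carries two methyl groups and an aryl ring with a trifluoromethyl group. C1-C9 and C1-C3 form, and a three-membered ring closes on C3 and C9.

The forecaster pictured the filled lone pair on C1 turned away from the triple bond, which would make the two new bonds unequal. The two fluorines on C1 should feed lone-pair density into the empty orbital and tame it. The forecaster reasoned that an alkyne should be a poorer nucleophile than an alkene, and that both effects would push the barrier up. The forecaster judged that C1 would remain reactive enough to keep the climb within reach. Nothing in the aryl ring would conjugate with the triple bond, and the trifluoromethyl group should act only weakly from that distance. The quaternary carbon should donate a little electron density and should guard C3. The forecaster concluded that C1 would lean toward the open terminal carbon C9. It expected an early transition state with both forming bonds still long and C1-C9 the shorter of the two.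

What does the saddle point look like? The optimised structure has a single imaginary frequency of 382i cm-1, and the path runs in one stage. In the calculation the bond to the terminal carbon stands with C1-C9 at 2.53 Å at the transition state. The forecast of 2.20 Å for C1-C9 came out 0.33 Å too short. The bond to the substituted carbon stands with C1-C3 at 1.95 Å. The forecast of 2.55 Å for C1-C3 came out 0.60 Å too long. The finished ring has C1-C9 at 1.45 Å at the product end of the path and C1-C3 at 1.45 Å. Of the stretching of the two forming bonds in the imaginary mode, C1-C3 makes up 77%.

How far have the bonds come at that point? By bond order is meant the Wiberg bond order in the IAO basis, by charge the IAO charge, at B3LYP-D3(BJ)/def2-SVP. The saddle point carries a C1-C9 bond order of 0.35 at the transition state and a C1-C3 bond order of 0.41, beside a C9-C3 bond order of 2.47. What of the bonds already present on C1? The computed structure has an F2-C1 bond order of 1.06 and a C1-F4 bond order of 1.06. C1-C9 has made 33% of its change in bond order, and C1-C3 has made 40% of its change in bond order. On average the two forming bonds stand at 37% of their change in bond order. The blind forecast that the transition state would be early holds: this is an early transition state.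

Which way does charge move between the two molecules? Among the frontier orbitals, the gap from the HOMO of partner B to the LUMO of partner A at B3LYP-D3(BJ)/def2-SVP, 4.9 eV, is smaller than the gap from the HOMO of partner A to the LUMO of partner B at B3LYP-D3(BJ)/def2-SVP, 7.2 eV. At the saddle point, partner B has given up 0.10 e of charge at the transition state, and partner A has taken up 0.10 e of charge at the transition state.

Now the energy of the step. The level is ωB97M-V/def2-TZVP//B3LYP-D3(BJ)/def2-SVP in the gas phase and the energies are given in electronic energy, unless something else is named; a barrier is counted from the separated molecules. Over the whole step the calculation gives a reaction energy in electronic energy between the separate, relaxed molecules of the two sides at ωB97M-V/def2-TZVP//B3LYP-D3(BJ)/def2-SVP in the gas phase that comes to -50.7 kcal/mol. How is the cost of reaching the saddle point split between the two molecules? The electronic distortion energy of partner B at B3LYP-D3(BJ)/def2-SVP in the gas phase, 7.1 kcal/mol, is larger than that of partner A, 0.6 kcal/mol. The 0.6 kcal/mol of electronic energy to distort partner A, the 7.1 kcal/mol of electronic energy to distort partner B and the electronic interaction energy of -3.6 kcal/mol between them add up to the barrier of 4.1 kcal/mol in electronic energy above the separated molecules at B3LYP-D3(BJ)/def2-SVP in the gas phase. The height to keep in mind for this step is a barrier in electronic energy above the separated molecules at ωB97M-V/def2-TZVP//B3LYP-D3(BJ)/def2-SVP in the gas phase that comes to 11.4 kcal/mol. The blind forecast of 12.0 kcal/mol for the barrier in electronic energy above the separated molecules at ωB97M-V/def2-TZVP//B3LYP-D3(BJ)/def2-SVP in the gas phase came out 0.6 kcal/mol too high, which counts as a hit.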